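I begin with the groups beside each moving bond. Case A is this drawing: `n1[n:2]([CH3:4])[c:10]([n:1]c1)-[c:3]1[cH:7]ccc[c:6]1-[c:5]1[cH:9]cc(cc1)CN1C([C@@H](CCc2c1cccc2)NC(CC(C)(N)C)=O)=O`. Case B is this one: `N(N)C(c1n[n:15](-[c:18]2ccccc2)[c:19]([cH:16]1)-[c:17]1[o:12]c2ccc(Cl)cc2[c:13]1[CH3:11])=O`. The source of the structures and energies is a neural network potential named OrbMol v2. I read the rings at each axis first. In case A, C10 belongs to a triazole ring and C3 to a benzene ring. In case B, C19 belongs to a pyrazole ring and C17 to the furan half of a benzofuran. The step, each time, is a biaryl-type turn through the plane. I check the bonds around each axis atom. N1 and N2 both bond to C10. C6 and C7 both bond to C3. O12 and C13 both bond to C17. N15 and C16 both bond to C19. Around C10-C3 of case A, C6 bears an aryl ring, C7 bears a hydrogen, N2 bears a methyl group and N1 is bare. Next to the axis of case B, N15 bears an aryl ring, C16 bears a hydrogen, C13 bears a methyl group and O12 is bare. I see the same kinds of neighbour at each axis. Their places differ. The methyl group hangs on a ring nitrogen in one drawing and on a ring carbon in the other. The aryl ring hangs on a benzene carbon in one and on a pyrazole nitrogen in the other. The bare atom is a triazole nitrogen in one and the furan oxygen in the other. The molecules differ in more than the groups beside the axis. Case A carries a seven-membered lactam fused to a benzene ring, with an amino amide chain on that lactam. Case B carries a hydrazide on the pyrazole and a chlorine on the benzofuran.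

Now I follow case A through its turn. In the flat form of case A N2 lines up with C7, and N1 with C6. At the top of the barrier the twist about C10-C3 of case A comes to 0°; it is about 55° in the starting form and about 55° in the final form. The torsion N2-C10-C3-C6 of case A measures 180° at the top of the barrier. Where N2 of case A passes C7, H4···H7 closes to 2.10 Å at the top of the barrier. Where N1 of case A passes C6, the nearest approach is N1···C5 at 2.75 Å. The angle N1-C10-C3 of case A is 125° in the starting form, 124° at the top of the barrier and 125° in the final form. A turn about C6-C5 of case A comes with the motion. C5 sits in the benzene ring that leads through a methylene group to the lactam nitrogen.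

Then I follow case B. Going through the plane brings C13 of case B past C16 and O12 past N15. The twist of one ring against the other of case B is about 50° in the starting form, 5° at the top of the barrier and about 55° in the final form. Where C13 of case B passes C16, the nearest approach is H11···H16 at 2.33 Å. A turn about N15-C18 of case B comes with the motion. C18 starts a phenyl ring with no other group on it.

I turn to the energies now. Gas-phase electronic energy is meant, measured from the first minimum. I find a saddle point 9.7 kcal/mol above the start for case A and a 3.1 kcal/mol barrier for case B. A single starting conformer stands behind each barrier. The end minus the start of case A is 0.2 kcal/mol, too little to call one the lower. End minus start of case B comes to 0.3 kcal/mol, and the two count as level. The potential was fitted to ωB97M-V in def2-TZVPD. I keep each molecule on its own axis. One saddle point was computed in each molecule, and more may exist. I set the two tops side by side. The barrier of case A is 6.6 kcal/mol higher than that of case B.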